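The bonds at stake in `F[C:9]F.COC(=O)[C:1](Br)=[CH2:3]>>COC(=O)[C@:1]1(Br)[C:9](F)(F)[CH2:3]1` are C9-C3 and C9-C1, which both form, and C3-C1, which drops to a single bond. The step drawn here, read from left to right, is an addition of a singlet carbene to an alkene (cyclopropanation). Partner A is `F[C:9]F`, which bears C9, and partner B is `[CH2:3]=[C:1](Br)C(=O)OC`, which bears C1 and C3. No bond of either partner has to break outright; the drawn structures show the two new connections and the loss of the double bond. C9 carries two fluorine atoms and nothing else. C1 carries a bromine atom and the ester group, whereas C3 is a methylene end with two hydrogens. The two ends of the double bond therefore differ in what they carry, and C9 has to reach both of them. The product holds a three-membered ring.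

The structures leave several questions open. How far has each new bond come at the transition state? Which partner gives electrons to the other? How high is the barrier, and where does the step end?

The geometry comes next: the saddle point shows C9-C3 at 2.08 Å and C9-C1 at 2.67 Å at the transition state. The path ends at a C9-C3 distance of 1.47 Å at the product end of the path and a C9-C1 distance of 1.51 Å. A common scale for the two new bonds is needed as well. By bond order is meant the Wiberg bond order in the IAO basis, by charge the IAO charge, at B3LYP-D3(BJ)/def2-SVP. The forming bonds stand at a bond order of 0.37 for C9-C3 at the transition state and a bond order of 0.23 for C9-C1, while the carbon-carbon bond of the alkene, C3-C1, has a bond order of 1.53 for C3-C1. C9-C3 has covered 36% of the way to its product bond order, and C9-C1 has covered 24% of the way to its product bond order. On average the two forming bonds stand at 30% of their change in bond order, and the saddle point is early. Along the path C9-C1 lags behind C9-C3, and the path runs in one stage.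

Two directions of flow are open between the partners. For the orbitals, the gap from the HOMO of partner B to the LUMO of partner A at B3LYP-D3(BJ)/def2-SVP, 4.8 eV, is smaller than the gap from the HOMO of partner A to the LUMO of partner B at B3LYP-D3(BJ)/def2-SVP, 6.5 eV. At the saddle point itself, partner B has given up 0.04 e of charge at the transition state, and partner A has taken up 0.04 e of charge at the transition state.

The remaining questions concern energy. Unless something else is named, barriers are counted from the complex of the two partners and given in electronic energy, in the gas phase, at ωB97M-V/def2-TZVP//B3LYP-D3(BJ)/def2-SVP. One item is the cost of bending each partner into its shape at the saddle point: the electronic distortion energy of partner A at B3LYP-D3(BJ)/def2-SVP in the gas phase, 0.3 kcal/mol, is smaller than that of partner B, 3.3 kcal/mol. Once distorted, the partners meet with an electronic interaction energy of -4.3 kcal/mol between the two distorted partners at the transition state at B3LYP-D3(BJ)/def2-SVP in the gas phase. How high, then, is the climb? The calculation gives a barrier that comes to 8.6 kcal/mol above the complex of the two partners, in electronic energy at ωB97M-V/def2-TZVP//B3LYP-D3(BJ)/def2-SVP in the gas phase. From the saddle point the path goes on to the product, and the step closes with a -44.5 kcal/mol reaction energy between the minima at the two ends of the path, in electronic energy at ωB97M-V/def2-TZVP//B3LYP-D3(BJ)/def2-SVP in the gas phase.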